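`COc1cccc([CH:1]=[CH2:2])c1.C[C:10](=[O:4])[O:3][OH:9]`

In the alkene, C1 bears the aryl ring, which carries a methoxy group meta to the vinyl group, and C2 is a terminal methylene end. In the peracid, O9 carries H9 and is bonded to O3. O3 sits on C10, which also bears the carbonyl oxygen O4 and a methyl group. As drawn, the step reads `COc1cccc([CH:1]=[CH2:2])c1.C[C:10](=[O:4])[O:3][OH:9]>>COc1cccc([C@H:1]2[CH2:2][O:9]2)c1.C[C:10]([OH:4])=[O:3]`. C2-O9, C1-O9 and H9-O4 form, while O9-H9 and O9-O3 break. C2-C1 drops to a single bond, O3-C10 rises to a double bond and C10-O4 drops to a single bond. The step drawn here, read from left to right, is an epoxidation of an alkene by a peracid (the Prilezhaev reaction).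

From these structures one would expect the peracid to act as an electrophilic oxidant, so that electron density on the double bond should ease the step. The forecaster reasoned that the aryl ring would be the main activating feature. It reasoned that the meta methoxy group would contribute only a small nudge. The forecaster judged that this peracid would be less activated than ones bearing electron-withdrawing groups. The forecaster reasoned that a weak oxygen-oxygen bond and a carbon-carbon pi bond would be exchanged for two carbon-oxygen sigma bonds and the carbonyl and hydroxyl arrangement of the acid. It expected a strongly exothermic step, and it expected the lost conjugation to trim that slightly.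

How high is the saddle point? The setting, unless another is named: electronic energy, ωB97M-V/def2-TZVP//B3LYP-D3(BJ)/def2-SVP, the gas phase, with a barrier measured from the separated molecules. The step faces a barrier that comes to 23.0 kcal/mol in electronic energy above the separated molecules at ωB97M-V/def2-TZVP//B3LYP-D3(BJ)/def2-SVP in the gas phase. The blind forecast of 14.0 kcal/mol for the barrier in electronic energy above the separated molecules at ωB97M-V/def2-TZVP//B3LYP-D3(BJ)/def2-SVP in the gas phase proved 9.0 kcal/mol too low.

Now the kind of energy, starting from this bare electronic value. The zero-point correction brings a barrier that comes to 23.1 kcal/mol in electronic energy with zero-point energy above the separated molecules at ωB97M-V/def2-TZVP//B3LYP-D3(BJ)/def2-SVP in the gas phase. Enthalpy brings a barrier that comes to 23.1 kcal/mol in enthalpy above the separated molecules at ωB97M-V/def2-TZVP//B3LYP-D3(BJ)/def2-SVP in the gas phase. Activation in the sense of a rate expression is the thermodynamic cost of reaching the saddle point at a stated temperature and standard state. The step then faces a barrier that comes to 35.2 kcal/mol in free energy (harmonic, 1 atm) above the separated molecules at ωB97M-V/def2-TZVP//B3LYP-D3(BJ)/def2-SVP in the gas phase. The treatment of the low modes brings a barrier that comes to 36.3 kcal/mol in free energy (low modes after Grimme, 1 atm) above the separated molecules at ωB97M-V/def2-TZVP//B3LYP-D3(BJ)/def2-SVP in the gas phase. The change of standard state brings a barrier that comes to 33.3 kcal/mol in free energy (harmonic, 1 M) above the separated molecules at ωB97M-V/def2-TZVP//B3LYP-D3(BJ)/def2-SVP in the gas phase. With both changes comes a barrier that comes to 34.4 kcal/mol in free energy (low modes after Grimme, 1 M) above the separated molecules at ωB97M-V/def2-TZVP//B3LYP-D3(BJ)/def2-SVP in the gas phase.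

The geometries now stay fixed while the method changes. Keeping the structures of the saddle point and of the minima on both sides as B3LYP-D3(BJ)/def2-SVP gave them, the barrier in electronic energy above the separated molecules in the gas phase is 9.4 kcal/mol at B3LYP-D3(BJ)/def2-SVP, 11.4 kcal/mol at B3LYP-D3(BJ)/def2-TZVP, 19.2 kcal/mol at ωB97X-D/6-311+G(d,p), 20.7 kcal/mol at ωB97X-D/def2-SVP and 23.0 kcal/mol at ωB97M-V/def2-TZVP. Set against the geometry's own level, going from B3LYP-D3(BJ)/def2-SVP to B3LYP-D3(BJ)/def2-TZVP//B3LYP-D3(BJ)/def2-SVP, in electronic energy in the gas phase, raises the barrier, counted from the separated molecules, by 2.0 kcal/mol. In the same comparison, going from B3LYP-D3(BJ)/def2-SVP to ωB97X-D/def2-SVP//B3LYP-D3(BJ)/def2-SVP, in electronic energy in the gas phase, raises the barrier, counted from the separated molecules, by 11.3 kcal/mol. Likewise, going from B3LYP-D3(BJ)/def2-SVP to ωB97X-D/6-311+G(d,p)//B3LYP-D3(BJ)/def2-SVP, in electronic energy in the gas phase, raises the barrier, counted from the separated molecules, by 9.8 kcal/mol.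

Continuum solvent models come last. At B3LYP-D3(BJ)/def2-SVP, in electronic energy, a conductor-like polarizable continuum model of toluene in place of the gas phase moves the barrier, counted from the separated molecules, by 0.3 kcal/mol: the two values count as about the same. At B3LYP-D3(BJ)/def2-SVP, in electronic energy, a conductor-like polarizable continuum model of acetonitrile in place of the gas phase moves the barrier, counted from the separated molecules, by 0.4 kcal/mol: the two values count as about the same. At B3LYP-D3(BJ)/def2-SVP, in electronic energy, the SMD (solvation model based on density) continuum model of toluene in place of the gas phase raises the barrier, counted from the separated molecules, by 1.2 kcal/mol. At B3LYP-D3(BJ)/def2-SVP, in electronic energy, the SMD (solvation model based on density) continuum model of acetonitrile in place of the gas phase raises the barrier, counted from the separated molecules, by 1.5 kcal/mol.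

There remains the place where the step leads. The two sides show a reaction energy that comes to -49.1 kcal/mol in electronic energy between the separate, relaxed molecules of the two sides at ωB97M-V/def2-TZVP//B3LYP-D3(BJ)/def2-SVP in the gas phase. The blind forecast of -55.0 kcal/mol for the reaction energy in electronic energy between the separate, relaxed molecules of the two sides at ωB97M-V/def2-TZVP//B3LYP-D3(BJ)/def2-SVP in the gas phase proved 5.9 kcal/mol too low. The path shows a reaction energy that comes to -53.1 kcal/mol in electronic energy between the minima at the two ends of the path at ωB97M-V/def2-TZVP//B3LYP-D3(BJ)/def2-SVP in the gas phase. The geometry's own level shows a reaction energy that comes to -52.4 kcal/mol in electronic energy between the minima at the two ends of the path at B3LYP-D3(BJ)/def2-SVP in the gas phase.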